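The dipole `[CH:6]#[N+:7][CH2-:2]` is a chain of three heavy atoms: C6 carries one hydrogen and is drawn with a triple bond to the positively charged N7, and N7 is bonded to C2, a methylene end with the formal negative charge. The alkyne `COc1cccc([C:1]#[CH:5])c1` has two different ends. C5 is terminal and carries one hydrogen, while C1 carries the aryl ring, with the methoxy group meta to the ring carbon bonded to C1.

The two ends of the chain must bond to the two alkyne carbons, and there are two ways to pair them. Path 2 is drawn as `[CH:6]#[N+:7][CH2-:2].COc1cccc([C:1]#[CH:5])c1>>COc1cccc([C:1]2=[CH:5][CH2:2][N:7]=[CH:6]2)c1`: C6-C1 forms and C2-C5 forms. Path 1 is drawn as `[CH:6]#[N+:7][CH2-:2].COc1cccc([C:1]#[CH:5])c1>>COc1cccc([C:1]2=[CH:5][CH:6]=[N:7][CH2:2]2)c1`: C6-C5 forms and C2-C1 forms. On either path C1-C5, drawn triple in the alkyne, drops to a double bond, and so does C6-N7, drawn triple in the dipole. The product of path 2, `COc1cccc([C:1]2=[CH:5][CH2:2][N:7]=[CH:6]2)c1`, and that of path 1, `COc1cccc([C:1]2=[CH:5][CH:6]=[N:7][CH2:2]2)c1`, are both five-membered rings. In the path 2 product the methylene carbon C2 is bonded to C5, so the aryl-bearing C1 has C6 as its ring neighbour; in the path 1 product C2 is bonded to C1, and C5 has C6 as its neighbour. The question is then how high each barrier is.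

The forecaster reasoned that the dipole would attack the alkyne as a nucleophile through its carbanion-like end C2. The forecaster reasoned that attack at C5 would place negative character on C1, where the aryl ring could delocalize it. The forecaster argued that attack at C1 would leave that character on C5 with nothing to stabilize it. The meta methoxy group was thought to do little at the triple bond. The forecaster expected that path 2 would have the lower barrier.

Barriers are counted from the separated molecules; unless something else is named they are given in electronic energy, in the gas phase, at ωB97M-V/def2-TZVP//B3LYP-D3(BJ)/def2-SVP. The blind forecast that path 2 would have the lower barrier does not hold: the barrier in electronic energy above the separated molecules at ωB97M-V/def2-TZVP//B3LYP-D3(BJ)/def2-SVP in the gas phase on path 2, 9.4 kcal/mol, and that on path 1, 8.8 kcal/mol, are about the same.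

What remains is the state of the new bonds at each saddle point. By bond order is meant the Wiberg bond order in the IAO basis, at B3LYP-D3(BJ)/def2-SVP. C6-C1 has covered 16% of the way to its product bond order at the transition state of path 2, and C2-C5 has covered 23% of the way to its product bond order. Across the fork, C6-C5 has covered 23% of the way to its product bond order at the transition state of path 1, and C2-C1 has covered 17% of the way to its product bond order. The transition state is early in both paths. The two paths are about the same in the mean share of their change in bond order that the two forming bonds have made and the synchronicity, all at the transition state.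

Returning to the barriers, in the calculation the barrier in electronic energy above the separated molecules at ωB97M-V/def2-TZVP//B3LYP-D3(BJ)/def2-SVP in the gas phase of path 1 and that of path 2 lie 0.6 kcal/mol apart, which counts as about the same. Path 1 and path 2 lie too close to name a winner. For the level used to optimise the structures, the barrier in electronic energy above the separated molecules at B3LYP-D3(BJ)/def2-SVP in the gas phase on path 2, 7.3 kcal/mol, is higher than that on path 1, 6.1 kcal/mol. For the two ring products, the reaction energy in electronic energy between the separate, relaxed molecules of the two sides at ωB97M-V/def2-TZVP//B3LYP-D3(BJ)/def2-SVP in the gas phase on path 2, -94.8 kcal/mol, is higher than that on path 1, -95.9 kcal/mol.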